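`COC(=O)C[C:7]1=[C:5](C)[CH2:6][S@:8](=O)[O:3][CH2:4]1>>COC(=O)C[C:7]([C:5](C)=[CH2:6])=[CH2:4].O=[S:8]=[O:3]`

`COC(=O)[C:7]1=[C:5](C)[CH2:6][S@@:8](=O)[O:3][CH2:4]1>>COC(=O)[C:7]([C:5](C)=[CH2:6])=[CH2:4].O=[S:8]=[O:3]`

Read from left to right, both reactions drawn here are of one class: each is a retro-hetero-Diels-Alder loss of sulfur dioxide from a sultine to a diene.

The (methoxycarbonyl)methyl member and the methoxycarbonyl member start from the same six-membered ring, which runs C7, C5, C6, S8, O3, C4 and back to C7. C7 and C5 share the ring's carbon-carbon double bond, C5 carries a methyl group, C6 and C4 are methylene carbons, and S8 carries a second oxygen outside the ring. Each ring comes apart the same way. C6-S8 breaks and C4-O3 breaks, and no new link between atoms forms. C6-C5 rises to a double bond, C7-C4 rises to a double bond, C5-C7 drops to a single bond, and O3-S8 rises to a double bond.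

The one change is the group on C7. The methoxycarbonyl member has its ester carbon bonded straight to C7, while the (methoxycarbonyl)methyl member has a methylene carbon between C7 and that ester group. C7 neither gains nor breaks a link to any neighbour, and it stands next to C4, one of the two carbons that part from the ring's heteroatoms. Each reaction gives sulfur dioxide, made up of S8, O3 and the second oxygen, and a diene with C6 and C4 as its methylene ends, the methyl group on C5 and the changed group still on C7.

The geometries come from the gas phase for both media; every barrier below is an electronic energy at B3LYP-D3(BJ)/def2-SVP; no lower barrier is named where the two lie within 1.0 kcal/mol; a barrier means, for both members, the height above the reactant at its lowest located minimum.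

For the (methoxycarbonyl)methyl member the barrier in the gas phase is 16.9 kcal/mol, for the methoxycarbonyl member it is 17.4 kcal/mol; the gap, 0.5 kcal/mol, is too close to call.

In a conductor-like polarizable continuum model of acetonitrile one finds a barrier of 17.2 kcal/mol for the (methoxycarbonyl)methyl member and of 18.6 kcal/mol for the methoxycarbonyl member, a gap of 1.4 kcal/mol with the (methoxycarbonyl)methyl member as the lower.

With the change of medium the (methoxycarbonyl)methyl member's barrier moves by +0.3 kcal/mol and the methoxycarbonyl member's by +1.2 kcal/mol; the gap between the two, counted as the methoxycarbonyl member's barrier less the (methoxycarbonyl)methyl member's, changes from +0.5 kcal/mol to +1.4 kcal/mol, by 0.9 kcal/mol.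

Across 289 counted pairs of 249 reactions in this class, the sizes of the moves have these medians: 0.5 kcal/mol for a barrier, 0.4 kcal/mol for a gap; for eight of ten gaps the move is 0.9 kcal/mol or less; 148 of the pairs have a gap that is called in the gas phase: in the conductor-like model of acetonitrile the order is kept in 124 of these, turned round in none and too close to call in 24; this pair is one of those counted.

Turning to a further pair of the class, the gap in the gas phase carries over to the conductor-like model of acetonitrile as it is, within 0.9 kcal/mol in eight cases of ten; a barrier by itself moves by 0.5 kcal/mol in the median, more than a gap (0.4 kcal/mol) but less than twice as far; these numbers are on the change of medium alone, not on how true the continuum model is.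

Worked on this pair: a move of 0.9 kcal/mol, within the allowance of 0.9 kcal/mol; in the gas phase the two are too close to call; in the conductor-like model of acetonitrile the (methoxycarbonyl)methyl member has the lower barrier.

How often such an estimate holds was counted on some computed cases of the class; for further cases it may hold less often.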